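For the step `C(C1CC[N:1](CC=1F)CCC[CH2:7][Br:9])NC(=O)c1c(ccc(Cl)c1F)-c1cc(Cl)ccc1>>C1C[N+:1]2([CH2:7]C1)CCC(CNC(c1c(c(ccc1-c1cccc(Cl)c1)Cl)F)=O)=C(C2)F.[Br-:9]`, what is the barrier, and how long are the bonds that change at the saddle point?

In the reactant, N1 is a ring nitrogen bonded to three carbons. One of its two ring neighbours links it to the fluorine-bearing carbon of the ring double bond. Its third neighbour opens a chain of four carbons that runs from N1 to C7, and C7 carries Br9 and two hydrogens. The drawn product has a new five-membered ring beside the six-membered ring. In the product, N1 bears a formal positive charge and is bonded to four carbons, and Br9 stands apart as bromide. N1-C7 forms and C7-Br9 breaks.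

As drawn, the step is a cyclisation in which an amine expels bromide from its own chain.

The forecaster reasoned that the charge separation of an ion pair would weigh on the barrier. It argued that the tether should help compared with a reaction between two molecules. It thought the neighbouring fluorinated alkene should weaken the nitrogen slightly and raise the barrier a little. It judged that bromide should be a good leaving group. The forecaster expected the carbon-bromine bond to stretch strongly before bromide could leave, because the charge separation would be poorly supported. It also expected a relatively short forming nitrogen-carbon bond, since the five-membered ring should favour one.

Now the bonds themselves. GFN2-xTB yielded the bond orders, of Wiberg's kind. The reactant has C7-Br9 at 1.96 Å at the path's reactant end, and the product has N1-C7 of length 1.53 Å at the end of the path. The saddle point shows 2.07 Å for N1-C7 and 2.49 Å for C7-Br9 in the transition structure. The same structure carries N1-C7 with a bond order of 0.31 and C7-Br9 with a bond order of 0.55. The guess of 2.05 Å for N1-C7 is 0.02 Å shorter than the calculated value. For the leaving bromide, the guess of 2.52 Å for C7-Br9 is 0.03 Å longer than the calculated value.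

Next, the energy. Energies and structures are those of OrbMol v2, which is a neural network potential. Barriers count from the path's first minimum, in gas-phase free energy (low modes after Grimme, 1 atm and 298 K), where nothing else is named. The step has a barrier that comes to 20.0 kcal/mol. The blind forecast of 25.0 kcal/mol for the barrier lies 5.0 kcal/mol over the calculated value. Last comes a 1.6 kcal/mol reaction energy between the two end minima, where the products stay together as an ion pair. The path was traced from a single initial conformer. The potential was trained to match ωB97M-V in def2-TZVPD. The uphill reaction energy belongs to the gas phase. A polar solvent stabilises the ammonium and bromide ions, and there such a ring closure runs downhill.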